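`C[N:7]([CH2:5][CH:6]=[CH2:3])[C:8]([N+](=O)[O-])=[CH2:2]`

I start with the ring of reacting atoms. It runs C2, C8, N7, C5, C6, C3, and it closes when C3 meets C2. Six atoms. The starting molecule is `C[N:7]([CH2:5][CH:6]=[CH2:3])[C:8]([N+](=O)[O-])=[CH2:2]`. The reaction as a whole is `C[N:7]([CH2:5][CH:6]=[CH2:3])[C:8]([N+](=O)[O-])=[CH2:2]>>C/[N:7]=[C:8](/[N+](=O)[O-])[CH2:2][CH2:3][CH:6]=[CH2:5]`.

Now I list what changes. C2-C3 forms. N7-C5 breaks. C8-N7 rises to a double bond. C5-C6 rises to a double bond. C2-C8 drops to a single bond. C6-C3 drops to a single bond. So an allyl group leaves nitrogen and arrives on carbon, turned end for end.

Next, the groups around the ring. C8 bears a nitro group. N7 bears a methyl group. C2 and C3 are both methylene ends of double bonds. C5 is the methylene carbon bonded to nitrogen.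

My questions follow from that list. Does the new carbon-carbon bond close while the old carbon-nitrogen bond is still there? Or does the allyl group come off and then re-attach? How far has each bond come at the saddle point?

The shape comes next. In the calculation the six reacting atoms take a chair at the transition state. The optimised saddle point has lengths of 1.82 Å for C2-C3 and 1.64 Å for N7-C5 at the transition state. For reference I note N7-C5 measuring 1.47 Å at the reactant end of the path, and then C2-C3 measuring 1.55 Å at the product end of the path.

Lengths alone do not tell me progress, and I want bond orders. One note on terms: by bond order is meant the Wiberg bond order in the IAO basis, by charge the IAO charge, at B3LYP-D3(BJ)/def2-SVP. At the saddle point I find a C2-C3 bond order of 0.65 at the transition state and an N7-C5 bond order of 0.74. In terms of progress, C2-C3 has covered 66% of the way to its product bond order. By the same measure, N7-C5 has covered 23% of the way to its product bond order. As for the sequence, along the path N7-C5 lags behind C2-C3. And the path runs in one stage.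

Does charge pile up on either end of the new bond? On one end the calculation puts a charge of -0.34 e on C2 at the reactant end of the path and a charge of -0.24 e on C2 at the transition state. On the other end there is a charge of -0.28 e on C3 at the reactant end of the path and a charge of -0.25 e on C3 at the transition state.

Where does the saddle point lie between the two ends? Here on average the two forming and breaking bonds stand at 45% of their change in bond order, and the saddle point is central.

Now I need energies. The convention: what follows is electronic energy with zero-point energy at ωB97M-V/def2-TZVP on geometries from B3LYP-D3(BJ)/def2-SVP in the gas phase wherever nothing else is named, with each barrier counted from the minimum at the reactant end of the path. How high is the climb? The computed answer is a barrier in electronic energy with zero-point energy above the minimum at the reactant end of the path at ωB97M-V/def2-TZVP//B3LYP-D3(BJ)/def2-SVP in the gas phase that comes to 32.9 kcal/mol. Where does the step end? It ends with a reaction energy of -9.9 kcal/mol in electronic energy with zero-point energy between the minima at the two ends of the path at ωB97M-V/def2-TZVP//B3LYP-D3(BJ)/def2-SVP in the gas phase.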